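Start with what the drawing shows. The reactant `C=[C:3]=[C:1](N)[C-:7]=[NH2+:2]` is an open chain. C1 carries an amino group and sits between two neighbours: on one side C3, the middle carbon of an allene unit that ends in a methylene group, and on the other side C7, a carbon drawn with a negative charge. C7 is in turn double-bonded to N2, an iminium-type nitrogen drawn with the positive charge. The product `C=[C:3]1[C:7]([NH2:2])=[C:1]1N` is neutral as drawn and contains a three-membered ring made of C1, C3 and C7. The methylene group stays outside the ring as a double bond on C3, and the two other ring carbons each carry an amino group.

Comparing the two drawings gives the list of changes. C7-C3 forms, and this is the only new bond. C7-N2 drops to a single bond, C1-C7 rises to a double bond, and C1-C3 drops to a single bond. C7 and C3 are both attached to C1, so the closure joins the two ends of a three-atom unit, and the reacting atoms at the transition state form a ring of three atoms.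

That leaves several things open. How far apart are C7 and C3 when the bond changes begin, and what is the energy there? Where on the path does the transition state lie? Do the four bond changes come in one go or in separate phases? How high is the barrier?

Two conventions are needed for the walk along the path. On energies: unless something else is named, an energy here is an electronic energy at B3LYP-D3(BJ)/def2-SVP in the gas phase, and a barrier is counted from the minimum at the reactant end of the path. On bonding: by bond order is meant the Wiberg bond order in the IAO basis.

The place to look at the start of the stretch is the gap between C7 and C3: at 1% of the stretch of the path in which the bonds change the electronic energy at B3LYP-D3(BJ)/def2-SVP in the gas phase is 5.5 kcal/mol above the minimum at the reactant end of the path, with C7-C3 at 2.30 Å (bond order 0.11).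

As for the sequence of the changes, along the path the bonds change in one stage.

The next thing to look at is the same gap in the middle of the stretch, where at 50% of the stretch of the path in which the bonds change the electronic energy at B3LYP-D3(BJ)/def2-SVP in the gas phase is 11.2 kcal/mol above the minimum at the reactant end of the path, with C7-C3 at 1.94 Å (bond order 0.45). The top of the path is located close by: the transition state lies at 49% of the stretch of the path in which the bonds change. Measured on the bonds themselves, judged by how far the bond changes have come, the transition state is early. For the new bond the calculation adds that C7-C3 is half changed at 57% of the stretch of the path in which the bonds change.

What remains is the height of the climb. From the path's own geometries comes a barrier of 11.3 kcal/mol in electronic energy above the minimum at the reactant end of the path at B3LYP-D3(BJ)/def2-SVP in the gas phase. A second energy evaluation on the same geometries yields a barrier of 14.4 kcal/mol in electronic energy above the minimum at the reactant end of the path at ωB97M-V/def2-TZVP//B3LYP-D3(BJ)/def2-SVP in the gas phase.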